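The bonds to be made and broken are read from the reaction as drawn, `CCO[C@H:8]([CH:6]=[CH2:9])[O:2][C:5](OC)=[CH2:3]>>CCO/[CH:8]=[CH:6]/[CH2:9][CH2:3][C:5](OC)=[O:2]`: C3-C9 forms and O2-C8 breaks. As drawn, from left to right, this step is a Claisen-type [3,3]-sigmatropic rearrangement of an allyl vinyl or allyl aryl ether, sulfide or amine. The reactant is an open chain with two carbon-carbon double bonds, one at each end of the reacting stretch of atoms. C8 is a stereocentre: it carries one hydrogen, an ethoxy group, the vinyl group made up of C6 and C9, and the oxygen O2. That oxygen links C8 to C5, and C5 carries a methoxy group as well as its methylene end, C3. C5 thus bears two oxygens. The six atoms C3, C5, O2, C8, C6 and C9 make up a chain whose two ends, C3 and C9, are both methylene carbons, and these two carbons are joined by the new bond. The ethoxy and methoxy groups lie outside that chain and stay on C8 and C5. The other four changes concern bond order: C5-O2 rises to a double bond, C8-C6 rises to a double bond, C3-C5 drops to a single bond and C6-C9 drops to a single bond. No hydrogen changes its atom. At the saddle point the reacting atoms form a ring of six atoms, in the shape of a boat. New in the open-chain product are the C3-C9 bond between two methylene carbons, a methyl ester at C5 with O2 as its carbonyl oxygen, and an enol ether in which C8 is doubly bonded to C6, drawn with E geometry. The stereocentre at C8 is gone. Gas phase, electronic energies, barriers from the reactant at its lowest located minimum; the geometries come from B3LYP-D3(BJ)/def2-SVP. -1.1 kcal/mol: by so much this step's barrier moves from M06-2X/def2-TZVP, 22.9 kcal/mol, to ωB97M-V/def2-TZVP, 21.8 kcal/mol. That move has a median of -1.1 kcal/mol in its class (2,091 steps computed alike) and runs from -1.6 kcal/mol to -0.2 kcal/mol in eight of ten: this step lies inside that span. In eight of ten or more of these steps the class's median, added to the barrier at M06-2X/def2-TZVP, gave the barrier at ωB97M-V/def2-TZVP to within 0.9 kcal/mol: on a next step of the class computed alike allow for that much. For this step too the sum came within the allowance: 21.8 kcal/mol, 0.0 kcal/mol from its barrier at ωB97M-V/def2-TZVP.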